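How high is the barrier for this ring to move? Turn to the drawing: `[CH:7]1([CH2:1][C@@H](c2cc(F)ccc2)CC(=O)O)[CH2:9][CH2:3][N:6]([CH2:4][CH2:8]1)[C:2](CCc1nc2NCCCc2cc1)=[O:5]`. The same drawing serves for start and end. Walk around the saturated ring from C9 to C3, on to N6, then to C4, C8 and C7, and back to C9; these atoms are the moving part. N6 carries the carbonyl carbon C2, with O5 on it, and from C2 a chain of methylene groups runs to a pyridine ring fused to a saturated nitrogen ring. Now go to the opposite side of the ring, where C7 bears the methylene C1. That carbon leads to a branch point holding a fluorophenyl ring and an acid arm. No bond forms or breaks: this is a piperidine ring moving out of its chair. C1 on C7 is equatorial in the starting chair. The origin of both energies and geometries is the neural network potential OrbMol v2.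

The forecaster began at N6 and reasoned that the acyl group held this nitrogen almost flat and conjugated with the carbonyl, which made the torsions about C3-N6 and C4-N6 a little cheaper to distort than those in a plain cyclohexane. Part of that saving, the forecaster judged, was given back as the amide group met the ring hydrogens on C3 and C4 during the twist. The main cost was placed at the other end, where the torsions around C7, C8 and C9 were forced towards eclipsing, and the ordinary saturated carbon there put the barrier only slightly below the usual carbocycle value. C1 was thought to add little, as it could take a roomy pseudo-equatorial site in the twist form while its branch lay away from the ring. The long amide chain and the acid might have folded together in the gas phase, the forecaster allowed, but the contacts present at the start were assumed to persist and to change the energies only modestly. The end point was pictured as a twist-boat lying well above the chair.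

What did the calculation find? The ring starts as a chair and ends as a boat-like form. How far has the ring puckered along the way? At the saddle point the total pucker of the ring comes to 0.59 Å; it is 0.56 Å in the chair and 0.74 Å in the boat-like form. What happens at N6, the atom carrying the acyl group? The sum of the three bond angles at N6 reads 359° in the transition structure, against about 355° in the chair and about 360° in the boat-like form. The tilt about N6-C2, counted from flat, measures about 5° in the transition structure.

The scale is gas-phase electronic energy, from the starting minimum, except where stated. The path crosses a saddle point 9.8 kcal/mol above the start in electronic energy, and the same step carries a barrier of 9.9 kcal/mol in free energy at 298 K, low modes treated after Grimme. The barrier belongs to a single initial conformer. How did the forecast fare? The forecast of 10.3 kcal/mol for the barrier in electronic energy lay 0.5 kcal/mol too high. The potential imitates ωB97M-V in def2-TZVPD.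

And where does the step end? The second minimum sits 4.1 kcal/mol above the first in electronic energy. In free energy at 298 K, end minus start is 4.5 kcal/mol. The guess of 4.6 kcal/mol for the end minus the start in electronic energy proved 0.5 kcal/mol too high. You can also read off 5.7 kcal/mol in electronic energy for the reverse step. The step stops before the other chair, which was left out.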